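Seeing `O(C(C)(C)C)C(N[C@H]([CH:1]=[O:5])[C@H](CC)C)=O.[CH:4]1=[C:7]([N:11]2[C@H]([C:10](=O)[OH:3])CCC2)CCCC1>>C1/[N+:11]([C@@H](CC1)[C:10](=O)[O-:3])=[C:7]1\CCCC[C@@H:4]1[C@H:1]([OH:5])[C@H]([C@@H](C)CC)NC(OC(C)(C)C)=O`, the forecaster thought that C4 would attack C1 while the acid group would hand H3 over to O5.

The drawing shows an addition of a proline enamine to an aldehyde.

Read the drawing as a chemist would. In the reactants C1 is the aldehyde carbon, doubly bonded to O5, with a branched carbon carrying the carbamate nitrogen beside it. C4 is a carbon of the six-membered ring, double-bonded to C7, and C7 carries N11 of the five-membered proline ring. H3 sits on O3 of the acid group, whose carbon is C10. Two bonds form, C1-C4 and O5-H3, and H3-O3 breaks. C7-C4 becomes single, N11-C7 turns into a double bond and C1-O5 falls to a single bond. The product as drawn carries a positive charge on N11, a negative charge on O3 and a hydroxyl group on C1.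

The forecaster reasoned that nitrogen donation would enrich C4 in electrons and that the acid would activate the carbonyl. It reasoned that the electronic climb should therefore be modest. The forecaster judged that joining two molecules into one ordered assembly would cost a good deal of free energy, and that this cost would come on top. It thought the branched carbon next to C1 would add some cost, and that the carbamate might give some of it back. From these costs the forecaster inferred a single figure for the barrier.

The forecaster pictured the forming C1-C4 bond as long but advanced, since an addition to a carbonyl with an acid assisting should be polar. It reasoned that a bare alkoxide on O5 would be very costly. The proton should therefore move a great deal as the new bond forms, and the forecaster expected H3-O3 to be clearly stretched, with H3 at or past the midpoint. The forecaster argued that a strongly basic O5 would pull the proton across.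

Now the calculation. Throughout, the zero is the isolated molecules, with gas-phase free energy (low modes treated after Grimme, 298 K, 1 atm), except where stated. The origin of energies and structures is a neural network potential, OrbMol v2.

How high is the step? The calculation returns a barrier of 20.3 kcal/mol. The blind guess of 20.0 kcal/mol for the barrier ended up 0.3 kcal/mol too low. For the step as a whole, the computed figure is a reaction energy of 4.4 kcal/mol, between the separate, relaxed molecules of both sides. A single starting conformer stands behind the barrier.

Next, the new carbon-carbon bond. The optimised saddle point has C1-C4 measuring 2.02 Å in the transition state. The guess of 1.95 Å for C1-C4 turned out 0.07 Å too short. The same bond comes out as C1-C4 at 1.57 Å at the path's end.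

The bond orders are of Wiberg's kind, computed with GFN2-xTB. On that measure, the carbon-carbon contact carries a bond order of 0.41 for C1-C4 in the transition state. The enamine side shows a bond order of 1.35 for C7-C4 and a bond order of 1.34 for N11-C7. The carbonyl has a bond order of 1.45 for C1-O5, and the acid group has a bond order of 1.24 for O3-C10.

What of the proton H3? Its bond to O5 appears with O5-H3 at 1.48 Å at the saddle point and a bond order of 0.15 for O5-H3. The finished hydroxyl group has an O5-H3 separation of 0.99 Å at the end of the path. On the acid's side, the computation yields a bond order of 0.68 for H3-O3 at the saddle. For that same bond it sets H3-O3 at 0.98 Å at the path's start against H3-O3 at 1.03 Å in the transition state. The forecast of 1.25 Å for H3-O3 ended up 0.22 Å too long. The potential imitates ωB97M-V/def2-TZVPD. To match DFT on steps of this kind, the energy of the saddle point was lowered by three tenths of a kcal/mol.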